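In `c1cc(=O)n(C[C:7]#[CH:8])c2c1cc(c(c2)-n1c(cc(C(F)(F)F)n(c1=O)C)=O)F.[N+:2](=[N-:1])=[N:6]c1ccc(OC)cc1>>c12n(C[c:7]3[n:1][n:2][n:6]([cH:8]3)-c3ccc(cc3)OC)c(ccc2cc(c(-n2c(cc(C(F)(F)F)n(C)c2=O)=O)c1)F)=O`, the bonds C8-N6 and C7-N1 have to form, and the drawing shows none breaking. In kind, the step is a cycloaddition of an azide to a terminal alkyne that gives the 1,4-triazole.

What sits on the reacting atoms? C8 is the terminal alkyne carbon and bears a hydrogen. C7 bears the methylene group that ties the alkyne to a ring nitrogen of the substrate. N6 bears the anisyl ring, and N1 is the terminal nitrogen of the azide. The fluorine and the trifluoromethyl group stand on other rings of the substrate, on neither C7 nor C8.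

What becomes of the bonds inside the partners? C8-C7 is drawn as a triple bond in the substrate and N2-N1 as a double bond in the anisyl azide. In the product, both lie in the five-membered ring that holds the new bonds. Behind both energies and geometries stands OrbMol v2, which is a neural network potential. The potential was trained to match ωB97M-V with def2-TZVPD. Geometries and energies both include a correction from a small network taught on like steps at the potential's target DFT level.

Do the new bonds have one length at the transition state, or do they differ? C7-N1 in the transition state, 2.19 Å, is longer than C8-N6, 2.08 Å. For comparison, the product has a C8-N6 length of 1.35 Å at the path's end and C7-N1 at 1.36 Å in the path's last minimum.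

How much bond is there at the transition state? Here the charges and the Wiberg bond orders were computed with GFN2-xTB. The new bonds appear as C8-N6 with a bond order of 0.27 at the transition state and C7-N1 with a bond order of 0.26.

And the bonds inside the partners? The optimised structure shows C8-C7 with a bond order of 2.56 and N2-N1 with a bond order of 2.12.

How high is the transition state? For the energies, numbers mean gas-phase electronic energy, measured from the two partners' complex. The calculation finds a 23.3 kcal/mol barrier. A single conformer and arrangement of the partners was followed, and a lower one may exist.

Where does the step finish in energy? The computed step has an energy change of -65.3 kcal/mol from the first minimum to the last.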